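The bonds to be made and broken are named by the labels of the reaction as drawn: `C[C:9](=[O:5])[C:6](c1ccccn1)=[C:1]=[O:4].C[C:7]#[CH:10]>>C[c:9]1[o:5][c:7](C)[cH:10][c:1](=[O:4])[c:6]1-c1ccccn1`. As drawn, from left to right, this step is a [4+2] cycloaddition of an alpha-oxoketene with an alkyne to a 4H-pyran-4-one. Two bonds have to be made, O5-C7 and C1-C10, and none has to be broken outright; every other change in the list of bonds is a change of bond order. One reactant, `C[C:9](=[O:5])[C:6](c1ccccn1)=[C:1]=[O:4]`, is the alpha-oxoketene. Its ketene unit runs from C6 through C1 to O4, and C1 is doubly bonded to both of these neighbours. C6 carries two further groups. One is a pyridine ring, attached through the ring carbon next to the ring nitrogen. The other is an acetyl group, whose carbonyl carbon is C9 and whose carbonyl oxygen is O5, and C9 carries the methyl group of that acetyl. The atoms O5, C9, C6 and C1 thus make an open chain whose two ends, O5 and C1, are the atoms that take up the alkyne. The other reactant, `C[C:7]#[CH:10]`, is propyne. C7 and C10 are joined by a triple bond; C7 carries a methyl group and C10 carries a hydrogen.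

The product is `C[c:9]1[o:5][c:7](C)[cH:10][c:1](=[O:4])[c:6]1-c1ccccn1`. Its six-membered ring runs from O5 to C7, on to C10, C1, C6 and C9, and back to O5. The new bond O5-C7 joins the acetyl oxygen to the methyl-bearing alkyne carbon, and the new bond C1-C10 joins the ketene carbon to the hydrogen-bearing alkyne carbon. C7-C10 drops to a double bond. C6-C1 drops to a single bond, O5-C9 drops to a single bond, and C9-C6 rises to a double bond. In the product, O5 is the ring oxygen, flanked by C9 and C7, each with its methyl group. C1 is the ring carbonyl carbon and holds O4 as its carbonyl oxygen. C10 keeps its hydrogen, and C6, between C1 and C9, keeps the pyridine ring, in which no bond changes.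

At B3LYP-D3(BJ)/def2-SVP in the gas phase: electronic energies, counted from the complex of the two partners; a bond's progress is the share made of its change in Wiberg bond order between the path's two ends. The barrier comes to 19.7 kcal/mol, the reaction energy to -59.7 kcal/mol. At the saddle point O5-C7 measures 2.38 Å (bond order 0.09) and C1-C10 measures 1.96 Å (bond order 0.40). 23%: so far, on the mean, the two forming bonds have come at the saddle point; over 102 steps of the class, computed alike, the median is 24%, and the middle eight tenths run from 15% to 27%: this step lies inside that span. Up to a reaction energy of -58.8 kcal/mol, their median, these steps make up the more downhill half, with saddle points at a median of 21%; the other half at 26%: in this class the bonds have come less far at the saddle points of the more downhill steps; this step is of the more downhill half. Beside two other classes computed alike, from the most downhill on, each with its median reaction energy and the median of how far the bonds have come at its saddle points: this step's own class, 102 steps: -58.8 kcal/mol, 24%; 53 steps of the kind a [2+2] cycloaddition of a ketene with an alkene to a cyclobutanone: -28.4 kcal/mol, 41%; 175 steps of the kind a 1,5-shift of an acyl group between the two oxygens of an enol ester of a 1,3-dicarbonyl compound: +0.3 kcal/mol, 50%. In 0 of every 100 steps of this step's class the bond that stands in O5-C7's place is further along at the saddle point than the one in C1-C10's, in 81 the other way round; in 19 the two are level or no call can be made; in this step C1-C10 is the further along. On a next step of this step's class allow for 9 points to either side of the class's median: eight of ten or more of its steps lie within that; less far the more downhill that next step is.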